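`CC(C)/[CH:3]=[S+:7]/[O-:1].COC(OC)[C:5]#[CH:6]>>COC(OC)[C:5]1=[CH:6][O:1][S:7][C@H:3]1C(C)C`

`CC(C)/[CH:3]=[S+:7]/[O-:1].CC(C)(C)[C:5]#[CH:6]>>CC(C)[C@H:3]1[S:7][O:1][CH:6]=[C:5]1C(C)(C)C`

Each of the two reactions drawn here, read from left to right, is a 1,3-dipolar cycloaddition of a sulfine (a thiocarbonyl oxide) to an alkyne.

The single change between the two structures is the group on C5 of the alkyne: a dimethoxymethyl group in the dimethoxymethyl member, a tert-butyl group in the tert-butyl member. The sulfine is the same molecule in both. Its C3 carries an isopropyl group and a hydrogen and is double-bonded to S7, and S7 holds O1, with a formal positive charge on sulfur and a formal negative charge on oxygen. The alkyne is terminal: C5 is triple-bonded to C6, and C6 carries a hydrogen. In both reactions two bonds form, C3-C5 and O1-C6, and no bond breaks outright as drawn. C3-S7 drops to a single bond, and C5-C6 ends as a double bond. The changed group sits directly on a reacting atom, C5, which takes on one of the new bonds. Each product is a neutral five-membered ring running C3, S7, O1, C6, C5, with the isopropyl group on C3 and the group from the alkyne on C5, a ring carbon of the double bond.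

The energies in both media rest on the geometries optimised in the gas phase; a gap is called only where it is larger than 1.0 kcal/mol; either member's barrier starts from the separated molecules; the kind of energy and the level stay the same throughout: electronic energy, at B3LYP-D3(BJ)/def2-SVP.

The dimethoxymethyl member's barrier stands at 8.2 kcal/mol and the tert-butyl member's at 14.9 kcal/mol in the gas phase; the gap is 6.7 kcal/mol, and the lower barrier is the dimethoxymethyl member's.

In a conductor-like polarizable continuum model of toluene, the dimethoxymethyl member has a barrier of 10.0 kcal/mol and the tert-butyl member one of 16.6 kcal/mol; between the two lies a gap of 6.6 kcal/mol, the dimethoxymethyl member being the lower.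

The barriers move by +1.8 kcal/mol for the dimethoxymethyl member and by +1.7 kcal/mol for the tert-butyl member between the gas phase and the conductor-like model of toluene; the gap, the tert-butyl member's barrier less the dimethoxymethyl member's, goes from +6.7 kcal/mol to +6.6 kcal/mol: a move of 0.1 kcal/mol.

Among 562 counted pairs that 457 reactions of the class form, the sizes of the moves have these medians: 1.6 kcal/mol for a barrier, 0.2 kcal/mol for a gap; for eight of ten gaps the move is 0.5 kcal/mol or less; of the 276 pairs whose gap is called in the gas phase, the order is kept in the conductor-like model of toluene by 243, turned round by none and too close to call for 33; the count holds this pair too.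

With a further pair of the class in view, take the gap in the gas phase as the estimate of the gap in the conductor-like model of toluene, usually to within 0.5 kcal/mol; against a gap's 0.2 kcal/mol, a barrier's own median move is 1.6 kcal/mol: twice as much or more; the 0.5 kcal/mol comes from the spread of the gaps' moves and holds nothing of the error of the continuum model.

The gap of this pair moves by 0.1 kcal/mol, which lies within the 0.5 kcal/mol of eight in ten; the dimethoxymethyl member has the lower barrier in the gas phase and in the conductor-like model of toluene alike: the order holds.

How often such an estimate holds was counted on some computed cases of the class; for further cases it may hold less often.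

Oxidised sulfur needs a larger basis than def2-SVP. Outside that comparison, on the same geometries, the more reliable ωB97M-V/def2-TZVP gives gas-phase barriers of 19.6 kcal/mol for the dimethoxymethyl member and 25.9 kcal/mol for the tert-butyl member.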